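The ring of atoms in which the bonds change has six members, and the reaction as drawn holds each of them: `C[Si](C)(C)O/[CH:7]=[CH:3]/[CH2:5][S:8][C:6]#[N:9]>>C[Si](C)(C)O[C@H:7]([CH:3]=[CH2:5])[N:9]=[C:6]=[S:8]`. Going round it, one passes C7, C3, C5, S8, C6 and N9, and then returns to C7. N9-C7 forms and S8-C5 breaks. C3-C7 drops to a single bond, C6-N9 drops to a double bond, C5-C3 rises to a double bond, and C6-S8 rises to a double bond. C7 carries the trimethylsilyloxy group on both sides of the arrow. The step drawn here, read from left to right, is a [3,3]-sigmatropic rearrangement of an allylic cyanate or thiocyanate to an isocyanate or isothiocyanate.

Three things have to be known before any number is trusted. How high is the barrier? From what point is it counted? And does the figure stay put when the level of theory or the medium is changed?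

What follows is electronic energy at ωB97M-V/def2-TZVP on geometries from B3LYP-D3(BJ)/def2-SVP in the gas phase wherever nothing else is named, with each barrier counted from the reactant at its lowest located minimum. The step then has a barrier of 17.5 kcal/mol in electronic energy above the reactant at its lowest located minimum at ωB97M-V/def2-TZVP//B3LYP-D3(BJ)/def2-SVP in the gas phase.

A barrier is a difference, so both of its ends have to be named. The minimum at the reactant end of the path is a starting point of its own, and from it the calculation finds a barrier of 17.3 kcal/mol in electronic energy above the minimum at the reactant end of the path at ωB97M-V/def2-TZVP//B3LYP-D3(BJ)/def2-SVP in the gas phase.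

Next comes the method. Does the saddle point keep one height when the method alone is exchanged? Keeping the structures of the saddle point and of the minima on both sides as B3LYP-D3(BJ)/def2-SVP gave them, the barrier in electronic energy above the reactant at its lowest located minimum in the gas phase is 9.8 kcal/mol at B3LYP-D3(BJ)/def2-SVP, 11.1 kcal/mol at B3LYP-D3(BJ)/def2-TZVP, 15.6 kcal/mol at ωB97X-D/6-311+G(d,p), 17.3 kcal/mol at ωB97X-D/def2-TZVP and 17.5 kcal/mol at ωB97M-V/def2-TZVP.

Those are five figures for one saddle point, and a sceptic asks how far each stands from the level that produced the geometries. Take them one at a time. Set against B3LYP-D3(BJ)/def2-SVP, B3LYP-D3(BJ)/def2-TZVP//B3LYP-D3(BJ)/def2-SVP raises the barrier, counted from the reactant at its lowest located minimum, by 1.3 kcal/mol, both in electronic energy in the gas phase. The second comparison keeps that reference: set against B3LYP-D3(BJ)/def2-SVP, ωB97X-D/6-311+G(d,p)//B3LYP-D3(BJ)/def2-SVP raises the barrier, counted from the reactant at its lowest located minimum, by 5.8 kcal/mol, both in electronic energy in the gas phase. The third keeps it as well: set against B3LYP-D3(BJ)/def2-SVP, ωB97X-D/def2-TZVP//B3LYP-D3(BJ)/def2-SVP raises the barrier, counted from the reactant at its lowest located minimum, by 7.5 kcal/mol, both in electronic energy in the gas phase.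

The medium remains. Does a continuum around the molecule move the number, and does the choice of continuum model matter? One solvent is treated in two models. Going from the gas phase to a conductor-like polarizable continuum model of acetonitrile at B3LYP-D3(BJ)/def2-SVP, in electronic energy, lowers the barrier, counted from the reactant at its lowest located minimum, by 1.2 kcal/mol. Going from the gas phase to the SMD (solvation model based on density) continuum model of acetonitrile at B3LYP-D3(BJ)/def2-SVP, in electronic energy, lowers the barrier, counted from the reactant at its lowest located minimum, by 2.2 kcal/mol. The second solvent is treated in the same two. Going from the gas phase to a conductor-like polarizable continuum model of toluene at B3LYP-D3(BJ)/def2-SVP, in electronic energy, moves the barrier, counted from the reactant at its lowest located minimum, by 0.6 kcal/mol, which counts as about the same. Going from the gas phase to the SMD (solvation model based on density) continuum model of toluene at B3LYP-D3(BJ)/def2-SVP, in electronic energy, lowers the barrier, counted from the reactant at its lowest located minimum, by 1.5 kcal/mol.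

Where does the step lead? It ends at `[CH2:5]=[CH:3][C@H:7]([N:9]=[C:6]=[S:8])O[Si](C)(C)C`, with N9 on C7 and a methylene end at C5. The path has a -6.1 kcal/mol reaction energy in electronic energy between the minima at the two ends of the path at B3LYP-D3(BJ)/def2-SVP in the gas phase. The path shows a -1.4 kcal/mol reaction energy in electronic energy between the minima at the two ends of the path at ωB97M-V/def2-TZVP//B3LYP-D3(BJ)/def2-SVP in the gas phase.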